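With `N#CC[N:1]=[N+:3]=[N-:2].Fc1ccc(C[C:9]#[CH:5])cc1>>N#CC[n:1]1[n:3][n:2][cH:5][c:9]1Cc1ccc(F)cc1` on the board, the forecaster thought of a linear dipole adding across a triple bond. The step drawn here, read from left to right, is a 1,3-dipolar cycloaddition of an azide to an alkyne. Partner A is `N#CC[N:1]=[N+:3]=[N-:2]`, which bears N1, N2 and N3, and partner B is `[CH:5]#[C:9]Cc1ccc(F)cc1`, which bears C5 and C9.

Let us read the drawing slowly before we go on. Partner A is a chain of three nitrogens: N1 carries a methylene group that bears the cyano group, N3 stands in the middle, and N2 is the open end. Partner B has its triple bond between C9 and C5. C5 carries a hydrogen, and C9 carries a methylene group joined to a benzene ring with fluorine para to it. Two bonds form, N1-C9 and N2-C5, and the atoms N1, N3, N2, C5 and C9 close into a five-membered ring. In the drawn product the cyanomethyl arm on N1 and the benzyl group on C9 stand on neighbouring ring atoms, and C5 keeps its hydrogen.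

What can we make of this with only the drawing in hand? The forecaster reasoned that the cyano group one carbon from N1 would draw electron density out of the azide. It reasoned that this would make N2 the more electrophilic end of the dipole. The forecaster judged the benzyl group on C9 to be a weak donor. It expected C5, the terminal carbon, to be the more accessible and more reactive end of the alkyne. The forecaster inferred that the two new bonds would differ at the transition state. N2-C5 should be the shorter one, and N1-C9 should stay the longer, where the substituted nitrogen would meet the internal carbon.

On the barrier, the forecaster judged that neither partner was specially activated. It expected the ordinary barrier of an uncatalysed cycloaddition, counted from the complex of the two partners. The forecaster expected a further cost in this arrangement because the benzyl group would approach the cyanomethyl arm. On the look of the transition state, the forecaster argued that the reaction should release a great deal of energy. It reasoned that both bonds would still be long at that point, with their final lengths still to come. The forecaster concluded that the transition state would come before much ring formation and would be early.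

Now we go to the calculation, and we begin at the saddle point itself, which has a single imaginary frequency of 406i cm-1. How long are the two bonds at the top of the pass? The optimised structure has N1-C9 at 2.26 Å at the transition state, and the forecast of 2.30 Å for N1-C9 proved 0.04 Å too long, which counts as a hit. Next on the board comes N2-C5 at 2.12 Å. The forecast of 2.16 Å for N2-C5 proved 0.04 Å too long, which counts as a hit. For scale, we write beside them the finished ring, with N1-C9 at 1.37 Å at the product end of the path and N2-C5 at 1.36 Å.

How does the motion across the saddle divide between the two? N1-C9 makes up 32% of the stretching of the two forming bonds in the imaginary mode, and N2-C5 makes up 68% of the stretching of the two forming bonds in the imaginary mode.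

We want the electrons as well, and here the charges are IAO charges and the bond orders are of Wiberg's kind, in the IAO basis, at B3LYP-D3(BJ)/def2-SVP. The two new contacts show N1-C9 with a bond order of 0.23 at the transition state and N2-C5 with a bond order of 0.33. Inside the partners we find N1-N3 with a bond order of 1.45, N3-N2 with a bond order of 2.09 and C9-C5 with a bond order of 2.53. Between the molecules, partner A has taken up 0.07 e of charge at the transition state, and partner B has given up 0.07 e of charge at the transition state.

How far along is the ring closure at this point? N1-C9 stands at 19% of its change in bond order at the transition state, and N2-C5 stands at 24% of its change in bond order. The two forming bonds have made 22% of their change in bond order on average, and the structure has a synchronicity of 0.88 at the transition state. The blind forecast that the transition state would be early holds: the transition state is early.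

We come at last to the energies. The setting, unless another is named: electronic energy, ωB97M-V/def2-TZVP//B3LYP-D3(BJ)/def2-SVP, the gas phase, with a barrier measured from the complex of the two partners. For the whole step the calculation gives a -69.5 kcal/mol reaction energy in electronic energy between the minima at the two ends of the path at ωB97M-V/def2-TZVP//B3LYP-D3(BJ)/def2-SVP in the gas phase. The climb to the saddle point is our remaining question. With the saddle point and the minima on both sides kept as optimised at B3LYP-D3(BJ)/def2-SVP, the barrier in electronic energy above the complex of the two partners in the gas phase comes to 18.9 kcal/mol at B3LYP-D3(BJ)/def2-SVP, 18.4 kcal/mol at PBE0-D3(BJ)/def2-SVP, 22.6 kcal/mol at ωB97X-D/def2-SVP, 25.5 kcal/mol at ωB97X-D/def2-TZVP and 23.9 kcal/mol at ωB97M-V/def2-TZVP. The blind forecast of 27.5 kcal/mol for the barrier in electronic energy above the complex of the two partners at ωB97M-V/def2-TZVP//B3LYP-D3(BJ)/def2-SVP in the gas phase proved 3.6 kcal/mol too high.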